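`c1ccc([C:9]2=[CH:2][C:4](=[O:1])[C:8](=[O:3])[O:10]2)c(C2OCCO2)c1>>c1ccc([C:9]([CH:2]=[C:4]=[O:1])=[O:10])c(C2OCCO2)c1.[C-:8]#[O+:3]`

`Cc1ccccc1[C:9]1=[CH:2][C:4](=[O:1])[C:8](=[O:3])[O:10]1>>Cc1ccccc1[C:9]([CH:2]=[C:4]=[O:1])=[O:10].[C-:8]#[O+:3]`

As drawn, from left to right, either reaction is a loss of carbon monoxide from a furan-2,3-dione to an alpha-oxoketene.

The 1,3-dioxolan-2-yl member and the methyl member share one reacting core: a five-membered ring of C9, C2, C4, C8 and O10. A carbon-carbon double bond joins C9 and C2, and the neighbouring ring atoms C4 and C8 are carbonyl carbons, with the oxygens O1 and O3. O10 is the ring oxygen, joined to both C8 and C9, and C9 carries a benzene ring. The same two bonds break in both reactions: O10-C8 and C8-C4. No bond forms between atoms that were unconnected. C8 leaves the ring with O3, and the ring is open. In the same step, O10-C9 rises to a double bond. C2-C9 drops to a single bond. C4-C2 rises to a double bond. C8-O3 rises to a triple bond.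

The one group that differs stands on the benzene ring, on the carbon next to the one bonded to C9. In the 1,3-dioxolan-2-yl member it is a five-membered ring with two oxygens, and in the methyl member it is a methyl group. It sits on no atom that changes a bond and next to none: two benzene carbons lie between it and C9. Each reaction gives carbon monoxide, made of C8 and O3, and an alpha-oxoketene in which C2 links the ketone carbon C9 to the ketene carbon C4, with the substituted benzene ring still on C9.

Two barriers that lie 1.0 kcal/mol or less apart count as too close to call; the zero of both barriers is the reactant at its lowest located minimum; the numbers compared are electronic energies at B3LYP-D3(BJ)/def2-SVP; the energies in both media rest on the geometries optimised in the gas phase.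

In the gas phase one finds a barrier of 29.9 kcal/mol for the 1,3-dioxolan-2-yl member and of 28.7 kcal/mol for the methyl member; the methyl member's is the lower by 1.2 kcal/mol.

The 1,3-dioxolan-2-yl member comes to a barrier of 32.9 kcal/mol in a conductor-like polarizable continuum model of acetonitrile, the methyl member to one of 32.4 kcal/mol; with 0.5 kcal/mol between the two, the barriers are too close to call.

With the change of medium the 1,3-dioxolan-2-yl member's barrier moves by +3.0 kcal/mol and the methyl member's by +3.7 kcal/mol; with its sign, as the methyl member's barrier less the 1,3-dioxolan-2-yl member's, the gap reads -1.2 kcal/mol and then -0.5 kcal/mol: a move of 0.7 kcal/mol.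

Among 345 counted pairs that 238 reactions of the class form, a barrier's move has a median size of 3.0 kcal/mol, a gap's move one of 0.4 kcal/mol, and eight of ten gaps move by no more than 0.9 kcal/mol; among the 196 pairs with a called gap in the gas phase the order is the same in the conductor-like model of acetonitrile for 183, the other way round for none and too close to call for 13; the count takes in this pair too.

As for a further pair of this class, carry the gap over from the gas phase to the conductor-like model of acetonitrile unchanged and allow 0.9 kcal/mol, which covers eight cases of ten; the barriers themselves move at least twice as far: 3.0 kcal/mol in the median against 0.4 kcal/mol; these numbers are on the change of medium alone, not on how true the continuum model is.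

Worked on this pair: a move of 0.7 kcal/mol, within the allowance of 0.9 kcal/mol; the pair's order, called in the gas phase, comes too close to call in the conductor-like model of acetonitrile.

How often such an estimate holds was counted on some computed cases of the class; for further cases it may hold less often.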